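The problem as it is set: ethane, `CC`, hands two hydrogen atoms to the ketenimine `CC=C=N`, giving ethylene and an enamine, as written in `[CH3:4][CH3:1].CC=[C:9]=[NH:5]>>[CH2:4]=[CH2:1].C/C=[CH:9]/[NH2:5]`. How high is the barrier of this step, and what is its reaction energy? On the convention of the answer, energies are given in electronic energy at B3LYP-D3/TZVP in the gas phase, unless something else is named, and a barrier is counted from the separate reactants, each as the data set optimised it on its own. The energies are the RGD1 data set's own, at B3LYP-D3/TZVP; the set assigned the saddle point to this reaction with a trained classifier and reports no path followed from it at a DFT level; bond orders and charges are ours, at B3LYP-D3(BJ)/def2-SVP on the data set's geometries.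

The solution begins with what the drawn structures show. In the reactants, H1 is bonded to C1 and H4 is bonded to C4, and these two carbon atoms are neighbours in ethane. In the products, the former H1 is bonded to C9 and the former H4 to N5, and these two atoms are neighbours in the other partner. Four bonds are therefore at stake. C1-H1 breaks and C4-H4 breaks, while C9-H1 forms and N5-H4 forms. Between the two pictures C1-C4 rises to a double bond and N5-C9 drops to a single bond. The reacting atoms C1, H1, C9, N5, H4 and C4 close a ring of six atoms at the saddle point, so a solver has to ask how high such a ring of two hydrogen transfers lies, and how stretched each of the two breaking bonds is in it.

On the height, the forecaster reasoned that ethane gives up hydrogen reluctantly, since its bonds to hydrogen were thought to be strong and unpolarised. It reasoned that the barrier should be set by the need to stretch two such bonds at once with scant help from charge. The forecaster pictured H4 going to nitrogen in a partly protonic manner, while H1 was expected to have a hydridic and poorly stabilised character. A high barrier was therefore expected.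

For this case the calculation gives a 50.1 kcal/mol barrier in electronic energy at B3LYP-D3/TZVP in the gas phase (above the separate reactants, each as the data set optimised it on its own). On the height, the blind forecast of 55.0 kcal/mol for the barrier in electronic energy at B3LYP-D3/TZVP in the gas phase (above the separate reactants, each as the data set optimised it on its own) came out 4.9 kcal/mol too high. The balance between the two sides comes out as a reaction energy of 1.8 kcal/mol in electronic energy at B3LYP-D3/TZVP in the gas phase (between the molecules of the two sides, each as the data set optimised it on its own). For the way back the calculation gives a reverse barrier of 48.3 kcal/mol in electronic energy at B3LYP-D3/TZVP in the gas phase (above the separate products, each as the data set optimised it on its own).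

The next question is the geometry of the ring. The forecaster judged nitrogen to be the readier taker of a hydrogen atom, so the transfer of H4 was expected to be further advanced than that of H1. It thought that the bond from C4 to H4 should be the more stretched of the two breaking bonds, and that the bond from C1 to H1 should be stretched somewhat less.

The saddle point of the calculation shows lengths of 1.30 Å for C9-H1 and 1.36 Å for N5-H4 and 1.39 Å for C1-H1 and 1.32 Å for C4-H4 at the transition state. Of the two breaking bonds, C4-H4 at the transition state, 1.32 Å, is shorter than C1-H1, 1.39 Å. The forecaster's guess that C4-H4 would be the more stretched of the two did not hold. On the bond at C1, the blind forecast of 1.35 Å for C1-H1 at the transition state came out 0.04 Å too short, which counts as a hit. On the bond at C4, the forecast of 1.45 Å for C4-H4 came out 0.13 Å too long, which counts as a hit.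

Lengths of bonds between different elements are awkward to set side by side, and bond orders offer a second view; by bond order is meant the Wiberg bond order in the IAO basis, by charge the IAO charge, at B3LYP-D3(BJ)/def2-SVP on the data set's geometries. On the breaking pair, the bond order of C1-H1 at the transition state, 0.45, is smaller than that of C4-H4, 0.51. On the forming pair, the bond order of C9-H1 at the transition state, 0.49, is larger than that of N5-H4, 0.42. The guess that the transfer of H4 would be further advanced than that of H1 did not hold. For the hydrogen atom held between the two carbon atoms, C1-H1 and C9-H1 are about equally far along at the transition state. Over the whole ring, on average the four forming and breaking bonds stand at 50% of their change in bond order at the transition state, and the calculation gives a synchronicity of 0.96 at the transition state. As to where the saddle point stands between the two sides, this is a central transition state.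

The answer: a barrier of 50.1 kcal/mol in electronic energy at B3LYP-D3/TZVP in the gas phase (above the separate reactants, each as the data set optimised it on its own); a reaction energy of 1.8 kcal/mol in electronic energy at B3LYP-D3/TZVP in the gas phase (between the molecules of the two sides, each as the data set optimised it on its own).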